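Note to self, so I can rebuild this step from the drawing alone. Start at the reactant end of the path, where nothing has changed yet and the two molecules are still separate. The step as drawn, with its labels: `O=[C:4]=[CH:3]Br.COC(=O)OC[CH:9]=[O:5]>>COC(=O)OC[C@@H:9]1[C@@H:3](Br)[C:4](=O)[O:5]1`.

As drawn, from left to right, this step is a [2+2] cycloaddition of a ketene with a carbonyl compound to a beta-lactone.

Left partner: the ketene `O=[C:4]=[CH:3]Br`. C4 is the central carbon of the cumulated pair of double bonds, double-bonded to C3 on one side and to its terminal oxygen on the other. C4 carries nothing else. C3 bears one hydrogen and one bromine, which puts the halogen directly on a reacting atom.

Right partner: the aldehyde `COC(=O)OC[CH:9]=[O:5]`. C9 is the carbonyl carbon, double-bonded to O5, and it bears one hydrogen and a methylene group. The methylene group is the atom next to the reacting centre. Beyond it comes an oxygen, then the carbonate carbon with its own carbonyl oxygen, then a methoxy group at the far end. This whole carbonate arm stays as drawn through the step.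

Now the bonds. Two bonds form. C3-C9 is a new bond between the bromine-bearing carbon of the ketene and the carbonyl carbon of the aldehyde. C4-O5 is a new bond between the central carbon of the ketene and the aldehyde oxygen. C3-C4 drops to a single bond. C9-O5 drops to a single bond. Nothing is marked as breaking outright, and the terminal oxygen on C4 remains a carbonyl oxygen.

The end of the path is `COC(=O)OC[C@@H:9]1[C@@H:3](Br)[C:4](=O)[O:5]1`. Walk around its ring: C9 to C3, C3 to C4, C4 to O5, O5 back to C9. The ring of the drawn product has four members, three carbons and one oxygen. C3 still carries its bromine and hydrogen, C4 is now the lactone carbonyl carbon, and C9 still carries its hydrogen and the methylene group with the carbonate arm. C3 and C9 are both drawn as stereocentres, and they are neighbours in the ring.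

The question to keep in mind: how far have the two new bonds come at the saddle point, and where does that put this step among its like?

A bond's progress is the share made of its change in Wiberg bond order from end to end of the path; the energies, electronic, in the gas phase, at B3LYP-D3(BJ)/def2-SVP, count from the complex of the two partners. 21.0 kcal/mol is the barrier, -30.1 kcal/mol the reaction energy. At the saddle point C3-C9 measures 2.23 Å (bond order 0.32) and C4-O5 measures 1.88 Å (bond order 0.36). At the saddle point the two forming bonds have come 34% of their way on the mean; its class, 342 steps computed alike, has a median of 34%, with eight of ten from 29% to 41%: this step lies inside that span. Cut in two at their median reaction energy, -30.7 kcal/mol, these steps part so: the more downhill half has its saddle points at a median of 32%, the other half at 36%: in this class the two halves do not part clearly; this step is of the less downhill half. Its class beside two others computed alike, in the order of their median reaction energies; each gives that median and the median of how far the bonds have come at the saddle points: 46 steps of the kind a 1,3-dipolar cycloaddition of a nitrile ylide to an alkyne: -91.5 kcal/mol, 16%; this step's own class, 342 steps: -30.7 kcal/mol, 34%; 90 steps of the kind a retro-Diels-Alder loss of an alkyne from a 7-oxanorbornadiene to a furan: +11.2 kcal/mol, 60%.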